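`[H]/N=[C:7](/[N:8]=[N:1]/C)[CH2:4]O`

The bonds to be made and broken, C4-N8 and C4-C7, stand in the reaction `[H]/N=[C:7](/[N:8]=[N:1]/C)[CH2:4]O>>[H]/N=[C-:7]/[N+:8](=[N:1]/C)[CH2:4]O`. The steps of one class all share one pattern of changing bonds between the same elements; in this step a carbon-nitrogen bond forms and a carbon-carbon bond breaks; the members are steps that start from one molecule, taken from two public data sets and computed anew. Of a structure only the changing bonds, and which of them have an atom in common, decide on membership; 10 non-hydrogen atoms is the largest member's size.

The reactant `[H]/N=[C:7]([CH2:4]O)/[N:8]=[N:1]/C` is an open chain with no ring and no formal charge. Its branching point is C7, a carbon with three neighbours: the nitrogen of an imine group, the methylene carbon C4, and the azo nitrogen N8. The imine nitrogen carries one hydrogen. C4 carries two hydrogens and a hydroxyl group, which makes the group on C7 a hydroxymethyl group. N8 is joined by a double bond to N1, and N1 bears a methyl group. In the step the hydroxymethyl group passes from C7 to the neighbouring N8: C4-C7 breaks and C4-N8 forms, with C4 as the atom that the two bonds have in common. In the product `[H]/N=[C-:7]/[N+:8]([CH2:4]O)=[N:1]/C`, N8 bears C4 and a formal positive charge. C7 has the imine nitrogen and N8 as its two neighbours and bears a formal negative charge. The two formal charges stand on adjacent atoms.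

The geometries come from B3LYP-D3(BJ)/def2-SVP; the barriers, electronic energies in the gas phase, count from the minimum at the reactant end of the path. 65.7 kcal/mol at B3LYP/def2-SVP, 65.1 kcal/mol at B3LYP-D3(BJ)/def2-SVP: this step's barrier moves by -0.6 kcal/mol between the two. Eight of ten of the 297 steps of its class computed alike show a move between -1.0 kcal/mol and +0.4 kcal/mol, with a median of -0.3 kcal/mol: this step lies inside that span. A small median move, -0.3 kcal/mol: the allowance is what to mind; take the barrier at B3LYP/def2-SVP of a next step computed alike and add the median of its class; the barrier at B3LYP-D3(BJ)/def2-SVP should lie within 0.7 kcal/mol of that: in the class itself that held for eight of ten or more of the steps. Taken as it is, this step's barrier at B3LYP/def2-SVP misses the one at B3LYP-D3(BJ)/def2-SVP by 0.6 kcal/mol; with the median added it reads 65.4 kcal/mol and misses by 0.3 kcal/mol: within the allowance. This step is itself among the 297 steps counted. On the same geometries the more reliable ωB97M-V/def2-TZVP gives this step a barrier of 80.7 kcal/mol.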